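`COC(=O)C[N+:7]([BH-:4](C)C)=[C:3](C)C`

Let us begin at the board with what sits on the reacting atoms. B4 carries two methyl groups and the hydrogen H4, and it bears a formal negative charge. N7 bears the formal positive charge; it is bonded to B4, to a methylene group that leads on to the ester group, and by a double bond to C3. C3 carries two methyl groups. Here is the step as drawn: `COC(=O)C[N+:7]([BH-:4](C)C)=[C:3](C)C>>COC(=O)C[N:7]([B:4](C)C)[CH:3](C)C`.

As drawn, from left to right, this step is a hydride shift from boron to carbon in the Lewis adduct of a borane and an imine. The step starts from the Lewis adduct of the borane and the imine, and the B-N bond stays; the saddle point and the path are computed here for that adduct alone, in the gas phase.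

Let us read the two sides against each other. H4 leaves B4 and arrives on C3: C3-H4 forms, B4-H4 breaks, and C3-N7 drops to a single bond. On the right-hand side, N7 and B4 carry no formal charge. Two questions stand open. How high is the saddle point between these two minima? And how far does each number differ from level to level?

We optimise the saddle point and the minima on both sides at B3LYP-D3(BJ)/def2-SVP, and every other level is a single point on that set of structures. The level is B3LYP-D3(BJ)/def2-SVP in the gas phase, the energies are given in electronic energy and a barrier is counted from the reactant at its lowest located minimum, unless something else is named. The climb to the saddle point comes out as a barrier of 24.4 kcal/mol above the reactant at its lowest located minimum, in electronic energy at B3LYP-D3(BJ)/def2-SVP in the gas phase. For the whole step, the calculation has a reaction energy of -30.6 kcal/mol between the reactant and the product, each at its lowest located minimum, in electronic energy at B3LYP-D3(BJ)/def2-SVP in the gas phase.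

Now we hold the structures and take the next single point, which gives a barrier of 24.8 kcal/mol above the reactant at its lowest located minimum, in electronic energy at B3LYP-D3(BJ)/6-31G(d)//B3LYP-D3(BJ)/def2-SVP in the gas phase. Across the step we write down a reaction energy of -29.6 kcal/mol between the reactant and the product, each at its lowest located minimum, in electronic energy at B3LYP-D3(BJ)/6-31G(d)//B3LYP-D3(BJ)/def2-SVP in the gas phase. We note the shift on the board: from B3LYP-D3(BJ)/def2-SVP to B3LYP-D3(BJ)/6-31G(d)//B3LYP-D3(BJ)/def2-SVP the barrier, counted from the reactant at its lowest located minimum, moves by 0.4 kcal/mol: the two values count as about the same; both barriers are in electronic energy in the gas phase.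

For the saddle point in the same structures, we then have a barrier of 24.6 kcal/mol above the reactant at its lowest located minimum, in electronic energy at B3LYP-D3(BJ)/def2-TZVP//B3LYP-D3(BJ)/def2-SVP in the gas phase. For the two ends of the step, we have a reaction energy of -29.1 kcal/mol between the reactant and the product, each at its lowest located minimum, in electronic energy at B3LYP-D3(BJ)/def2-TZVP//B3LYP-D3(BJ)/def2-SVP in the gas phase. Beside the earlier entry goes this shift: from B3LYP-D3(BJ)/def2-SVP to B3LYP-D3(BJ)/def2-TZVP//B3LYP-D3(BJ)/def2-SVP the barrier, counted from the reactant at its lowest located minimum, moves by 0.2 kcal/mol: the two values count as about the same; both barriers are in electronic energy in the gas phase.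

Two single points remain, and the next one yields a barrier of 23.7 kcal/mol above the reactant at its lowest located minimum, in electronic energy at ωB97X-D/6-311+G(d,p)//B3LYP-D3(BJ)/def2-SVP in the gas phase. The two ends of the step stand apart by a reaction energy of -32.1 kcal/mol between the reactant and the product, each at its lowest located minimum, in electronic energy at ωB97X-D/6-311+G(d,p)//B3LYP-D3(BJ)/def2-SVP in the gas phase. On our list of shifts, from B3LYP-D3(BJ)/def2-SVP to ωB97X-D/6-311+G(d,p)//B3LYP-D3(BJ)/def2-SVP the barrier, counted from the reactant at its lowest located minimum, moves by 0.7 kcal/mol: the two values count as about the same; both barriers are in electronic energy in the gas phase.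

Last on the board, again on the same structures, the calculation arrives at a barrier of 23.9 kcal/mol above the reactant at its lowest located minimum, in electronic energy at ωB97X-D/def2-TZVP//B3LYP-D3(BJ)/def2-SVP in the gas phase. The step as a whole comes to a reaction energy of -31.5 kcal/mol between the reactant and the product, each at its lowest located minimum, in electronic energy at ωB97X-D/def2-TZVP//B3LYP-D3(BJ)/def2-SVP in the gas phase. We close the list with the final shift: from B3LYP-D3(BJ)/def2-SVP to ωB97X-D/def2-TZVP//B3LYP-D3(BJ)/def2-SVP the barrier, counted from the reactant at its lowest located minimum, moves by 0.5 kcal/mol: the two values count as about the same; both barriers are in electronic energy in the gas phase.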